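`NC(=O)[C:5](/[CH:2]=[CH:9]/CCC[CH:4]=[CH2:6])=[CH2:7]`

Look at the reacting atoms as drawn, and you find the amide group sitting on C5, next to the methylene end C7 and to C2. C9 carries a chain of three methylene groups, and that chain ends at C4, which is double-bonded to the methylene end C6. Here is the step: `NC(=O)[C:5](/[CH:2]=[CH:9]/CCC[CH:4]=[CH2:6])=[CH2:7]>>NC(=O)[C:5]1=[CH:2][C@@H:9]2CCC[C@@H:4]2[CH2:6][CH2:7]1`. What must change? Two bonds form, C9-C4 and C7-C6. C2-C5 rises to a double bond, while C9-C2, C5-C7 and C4-C6 each drop to a single bond. Count the rings in the product and you get a six-membered ring bearing the amide group, fused to a five-membered ring. The step drawn here, read from left to right, is an intramolecular Diels-Alder reaction.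

The saddle point and the minima on both sides were optimised at B3LYP-D3(BJ)/def2-SVP, and every other level you meet here is a single point on those geometries. How high is the barrier at the geometry's own level? And what do the two other levels give? Here the level is B3LYP-D3(BJ)/def2-SVP in the gas phase, energies are told in electronic energy and a barrier is measured from the reactant at its lowest located minimum, save where something else is named.

The calculation gives the step a barrier of 17.5 kcal/mol above the reactant at its lowest located minimum, in electronic energy at B3LYP-D3(BJ)/def2-SVP in the gas phase. The first single point comes to a barrier of 23.6 kcal/mol above the reactant at its lowest located minimum, in electronic energy at B3LYP/def2-SVP//B3LYP-D3(BJ)/def2-SVP in the gas phase. The second comes to a barrier of 22.8 kcal/mol above the reactant at its lowest located minimum, in electronic energy at ωB97M-V/def2-TZVP//B3LYP-D3(BJ)/def2-SVP in the gas phase.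

And the product? The geometry's own level yields a reaction energy of -38.3 kcal/mol between the reactant and the product, each at its lowest located minimum, in electronic energy at B3LYP-D3(BJ)/def2-SVP in the gas phase. Next stands a reaction energy of -34.2 kcal/mol between the reactant and the product, each at its lowest located minimum, in electronic energy at B3LYP/def2-SVP//B3LYP-D3(BJ)/def2-SVP in the gas phase. The last entry is a reaction energy of -40.9 kcal/mol between the reactant and the product, each at its lowest located minimum, in electronic energy at ωB97M-V/def2-TZVP//B3LYP-D3(BJ)/def2-SVP in the gas phase.

Now set each barrier beside the geometry's own level, in the same order. With B3LYP-D3(BJ)/def2-SVP as the reference, B3LYP/def2-SVP//B3LYP-D3(BJ)/def2-SVP gives a barrier, counted from the reactant at its lowest located minimum, that is 6.1 kcal/mol higher, in electronic energy in the gas phase. And for the remaining level, with B3LYP-D3(BJ)/def2-SVP as the reference, ωB97M-V/def2-TZVP//B3LYP-D3(BJ)/def2-SVP gives a barrier, counted from the reactant at its lowest located minimum, that is 5.3 kcal/mol higher, in electronic energy in the gas phase.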